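In `CC(C[CH2:1][CH2:3][NH2:6])=[C:7]=[NH:4]>>CC1=[C:7]([NH2:4])[CH2:1]C1.[NH:6]=[CH2:3]`, the bonds to be made are C1-C7 and N4-H6, and the bonds to be broken are C3-C1 and N6-H6. The steps of its class are taken from two public data sets and computed anew: those in which the same pattern of bonds between the same elements forms, breaks and changes in order. The reactant `CC(=[C:7]=[NH:4])C[CH2:1][CH2:3][NH2:6]` is an open chain with a ketenimine at one end and a primary amine at the other. C7 is the central carbon of the ketenimine: it is doubly bonded on one side to N4, which bears one hydrogen, and on the other side to an unlabelled carbon that carries a methyl group and the chain. From that carbon the chain runs through an unlabelled methylene group to C1, also a methylene carbon, then to C3, another methylene carbon, and ends at N6, which bears two hydrogens, H6 among them. C7 and C1 are linked through the two unlabelled carbons, so the new bond between them closes a ring. C3-C1 breaks, and this cuts the amine end away from the chain. H6 passes from N6 to N4: N6-H6 breaks and N4-H6 forms. In the same step, C3-N6 rises to a double bond and N4-C7 drops to a single bond. At the saddle point the reacting atoms C1, C7, N4, H6, N6 and C3 form a ring of six atoms. The products are `CC1=[C:7]([NH2:4])[CH2:1]C1` and `[CH2:3]=[NH:6]`. The cyclic product is a cyclobutene, a ring of four carbon atoms, with the methyl group on one alkene carbon and an amino group on the other, C7; N4 now bears two hydrogens, the former H6 among them. The smaller fragment is methanimine, in which C3 keeps its two hydrogens and N6 keeps one.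

Electronic energies in the gas phase, barriers from the minimum at the reactant end of the path; both levels on geometries from B3LYP-D3(BJ)/def2-SVP. This step's barrier is 75.2 kcal/mol at B3LYP/def2-SVP and 74.1 kcal/mol at B3LYP-D3(BJ)/def2-SVP: it moves by -1.1 kcal/mol. Its class, 42 steps computed alike, has a median of -0.8 kcal/mol for that change, with eight of ten from -2.1 kcal/mol to +0.1 kcal/mol: this step lies inside that span. What to allow for on a next step of this class computed alike: 1.3 kcal/mol around the barrier at B3LYP/def2-SVP with the class's median added, as in eight of ten or more of these steps. For this step the sum is 74.4 kcal/mol and the barrier at B3LYP-D3(BJ)/def2-SVP 74.1 kcal/mol: 0.3 kcal/mol apart, within the allowance; taken as it is, the barrier at B3LYP/def2-SVP misses that at B3LYP-D3(BJ)/def2-SVP by 1.1 kcal/mol; this step is one of the 42 steps counted. With the geometries unchanged, a better level, ωB97M-V/def2-TZVP, gives this step a barrier of 82.8 kcal/mol.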